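The bonds to be broken in `CC(C)O/C=[C:5]1\[CH2:8][C:1](=O)[O:4]1>>CC(C)OC=[C:5]=[O:4].O=[C:1]=[CH2:8]` are C8-C5 and C1-O4, and the bonds to be made up to double bonds are C8-C1 and O4-C5. The step drawn here, read from left to right, is a [2+2] cycloreversion of a 4-alkylidene beta-lactone to two ketenes. The reactant `CC(C)O/C=[C:5]1\[CH2:8][C:1](=O)[O:4]1` is built on a four-membered ring of C1, C8, C5 and O4, in which every ring bond is a single bond. C1 is the carbonyl carbon of the lactone: it carries an oxygen outside the ring by a double bond, and it is joined to the ring oxygen O4 and to the methylene carbon C8. C8 bears two hydrogens and links C1 to C5. C5 is the alkylidene carbon of the ring: it is bonded to O4 and C8, and a double bond outside the ring ties it to a methine carbon. That methine carbon carries one hydrogen and an ether oxygen, and the ether oxygen bears an isopropyl group, a secondary carbon with two methyl groups. The two bonds that break share no atom: they lie opposite each other in the ring, and so do the two bonds that change their order. Loss of C8-C5 and C1-O4 opens the ring into two separate molecules. C8-C1 rises to a double bond in the ketene `[CH2:8]=[C:1]=O`, where C1 keeps its oxygen and C8 its two hydrogens. O4-C5 rises to a double bond in `CC(C)OC=[C:5]=[O:4]`, where C5 keeps its double bond to the methine carbon and the isopropoxy group stays on that carbon. Geometries from B3LYP-D3(BJ)/def2-SVP; on them electronic energies in the gas phase, barriers from the reactant at its lowest located minimum. 49.3 kcal/mol at B3LYP-D3(BJ)/def2-SVP, 52.2 kcal/mol at ωB97M-V/def2-TZVP: this step's barrier moves by +2.9 kcal/mol between the two. Among the 55 steps of its class computed alike the median move is +2.0 kcal/mol; between +0.8 kcal/mol and +3.6 kcal/mol lie eight of ten: this step lies inside that span. In eight of ten or more of these steps the class's median, added to the barrier at B3LYP-D3(BJ)/def2-SVP, gave the barrier at ωB97M-V/def2-TZVP to within 1.6 kcal/mol: on a next step of the class computed alike allow for that much. For this step too the sum came within the allowance: 51.3 kcal/mol, 0.9 kcal/mol from its barrier at ωB97M-V/def2-TZVP; with nothing added the two barriers lie 2.9 kcal/mol apart; this step is one of the 55 steps counted.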